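At the reactant end of the path there are two molecules, and every bond in them stands as drawn on the left of this reaction: `C/[N+:3]([CH2-:7])=[CH:4]\[C:5](C)=O.c1ccc([C:8]#[CH:2])nc1>>C[N:3]1[CH2:7][CH:2]=[C:8](c2ccccn2)[C@@H:4]1[C:5](C)=O`. The step drawn here, read from left to right, is a 1,3-dipolar cycloaddition of an azomethine ylide to an alkyne.

In the azomethine ylide, N3 carries a methyl group and a formal positive charge. It is bonded to C7, a methylene end with a formal negative charge, and by a double bond to C4. C4 holds one hydrogen and the acetyl group, whose carbonyl carbon is C5. In the alkyne, C8 carries the pyridine ring, bonded at the ring carbon next to the ring nitrogen, and a triple bond joins C8 to the terminal C2.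

Two bonds form: C4-C8 links the carbon bearing the acetyl group to the carbon bearing the pyridine ring, and C7-C2 links the methylene end to the terminal alkyne carbon. The product holds a new five-membered ring with one nitrogen atom in it. Around that ring run N3, C7, C2, C8 and C4, with a double bond between C2 and C8 and now a single bond between N3 and C4. N3 still bears its methyl group, and both formal charges are gone. Barriers are counted from the complex of the two partners; unless something else is named they are given in electronic energy, in the gas phase, at B3LYP-D3(BJ)/def2-SVP. Charges are IAO charges and bond orders are Wiberg bond orders in the IAO basis.

Where does the transition state lie? The transition state comes at 21% of the stretch of the path in which the bonds change. Turning to C4-C8 and C7-C2, at 21% of the stretch of the path in which the bonds change the electronic energy at B3LYP-D3(BJ)/def2-SVP in the gas phase is 4.7 kcal/mol above the complex of the two partners, with C4-C8 at 2.71 Å (bond order 0.13), C7-C2 at 2.25 Å (0.29).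

How high is this saddle point? The climb comes out as a barrier in electronic energy above the complex of the two partners at B3LYP-D3(BJ)/def2-SVP in the gas phase that comes to 4.7 kcal/mol. Beside it stands a barrier in electronic energy above the complex of the two partners at ωB97M-V/def2-TZVP//B3LYP-D3(BJ)/def2-SVP in the gas phase that comes to 7.3 kcal/mol.

How far have the bond changes come at the transition state? Judged by how far the bond changes have come at the transition state, 19% on average (under 40% early, over 60% late), the transition state is early; the per cent of the stretch says where it lies on the way, which is another measure.

Do C4-C8 and C7-C2 change together or one after the other? Along the path C7-C2 changes before C4-C8. C7-C2 is half changed at 33% of the stretch of the path in which the bonds change, and C4-C8 is half changed at 65% of that stretch. The path runs in one stage.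

Now the same pairs of atoms again: C4 with C8, C7 with C2. At 98% of the stretch of the path in which the bonds change the electronic energy at B3LYP-D3(BJ)/def2-SVP in the gas phase is 46.8 kcal/mol below the complex of the two partners, with C4-C8 at 1.59 Å (bond order 0.91), C7-C2 at 1.53 Å (1.00). At 98% of that stretch the path is not yet at its end: the energy there lies 18.9 kcal/mol above the minimum at the product end of the path. The calculation gives a reaction energy of -65.7 kcal/mol in electronic energy between the minima at the two ends of the path at B3LYP-D3(BJ)/def2-SVP in the gas phase.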